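What does this step do to the ring, and what barrier does it carry?

Let us read the drawing: `C[Si](C)(C)O[C:3]1=[CH:2][CH2:8][CH:7]=[C:4](C)[CH2:9]1>>C[Si](C)(C)O[c:3]1[cH:2][cH:8][cH:7][c:4](C)[cH:9]1.[H][H]`.

As drawn, from left to right, this step is a loss of dihydrogen from a cyclohexa-1,4-diene to an arene.

Start with the groups around the reacting carbons. C9 is a methylene carbon between C3, which bears the trimethylsilyloxy group, and C4, which bears the methyl group. C8 is also a methylene carbon, and it lies between C2 and C7, each of which bears one hydrogen. The ring of the reactant has six carbons, and its two double bonds are C3-C2 and C7-C4. Two ring atoms lie between C8 and C9 on either path round the ring.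

Now the changes. Two bonds break, C8-H8 and C9-H9, and the new bond H8-H9 forms, which makes dihydrogen the other product. C8-C7, C8-C2, C4-C9 and C9-C3, drawn single in the reactant, gain double-bond character. C3-C2 and C7-C4, drawn double in the reactant, are drawn as arene bonds in the product.

The level is B3LYP-D3(BJ)/def2-SVP throughout, and the kind of energy is electronic; every structure stays as optimised in the gas phase; a solvent model changes the energy alone; every barrier is taken from the reactant at its lowest located minimum.

For this step a barrier of 48.1 kcal/mol in a conductor-like polarizable continuum model of acetonitrile stands beside one of 48.4 kcal/mol in the SMD (solvation model based on density) continuum model of acetonitrile; that makes a shift of +0.3 kcal/mol.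

Taking the 117 counted steps of the class together, the barrier shifts by a median of +0.3 kcal/mol, in eight of ten steps by +0.2 kcal/mol to +0.3 kcal/mol; this step belongs to those counted and lies at the upper edge of that span.

Turning to a further step of this class, the estimate of the barrier in the SMD model of acetonitrile is the value in the conductor-like model of acetonitrile plus 0.3 kcal/mol; that estimate has a margin of 0.1 kcal/mol, the span's greatest distance from the median; the margin takes up the spread of the shift: how near a continuum model comes to a real solvent is another matter.

For the step at hand, 48.1 kcal/mol plus 0.3 kcal/mol gives 48.4 kcal/mol, the very value computed in the SMD model of acetonitrile, to the tenth; without the 0.3 kcal/mol of the rule the gap is 0.3 kcal/mol.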